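Read as drawn, the reacting atoms carry three groups between them, and each group stands on a different carbon. In the nitrile oxide `N#C[C:3]#[N+:5][O-:9]`, C3 bears a cyano group and is bonded to N5, which is in turn bonded to O9; N5 holds the formal positive charge and O9 the formal negative charge. C3 and O9 are therefore the two ends of a chain of three atoms. In the alkene `O=[N+]([O-])/[CH:7]=[CH:6]/C(F)(F)F`, C7 bears a nitro group and one hydrogen, while C6 bears a trifluoromethyl group and one hydrogen. The double bond between these two carbons is drawn with (E) geometry.

The two molecules are joined at both ends of the chain: C3 meets C6, and O9 meets C7. Two bonds form in this step, the new bond C3-C6 and the new bond O9-C7, and no atom or group leaves. C6-C7 drops to a single bond. C3-N5, drawn as a triple bond in the nitrile oxide, is a double bond in the product, and neither N5 nor O9 carries a formal charge there.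

The product `N#C[C:3]1=[N:5][O:9][C@@H:7]([N+](=O)[O-])[C@@H:6]1C(F)(F)F` is an isoxazoline, with a five-membered ring that runs from C3 through N5, O9, C7 and C6 and back to C3. The cyano group remains on C3, the ring carbon doubly bonded to N5. The nitro group remains on C7, the ring carbon bonded to O9. The trifluoromethyl group remains on C6, the ring carbon that lies between C3 and C7. C6 and C7 each keep their hydrogen, and both are drawn as stereocentres in the product.

A card of this reaction's class is counted over 37 reactions that we have computed ourselves, each with a path that joins its two ends; each is, as drawn, a 1,3-dipolar cycloaddition of a nitrile oxide to an alkene; all of them pair a nitrile oxide with an (E)-1,2-disubstituted alkene, come from parent structures in which the group on the nitrile oxide's carbon and the (E) group on the beta carbon of the nitroalkene are varied, and have 13 to 16 non-hydrogen atoms in all. A barrier counts from the separated molecules; all energies are electronic, at ωB97M-V/def2-TZVP//B3LYP-D3(BJ)/def2-SVP in the gas phase. The card's barriers have a median of 11.5 kcal/mol; eight of ten lie between 8.7 kcal/mol and 14.1 kcal/mol. How far such an estimate carries, the members show: left out in turn and given the median of the others, they are missed by 1.8 kcal/mol on the mean; for 65% of them the estimate lies within two kcal/mol. Made without this reaction, the estimate is 11.5 kcal/mol. The barrier from the calculation itself is 12.9 kcal/mol. This barrier lies inside the span in which eight of ten of the card's barriers lie. The estimate missed by 1.4 kcal/mol, too low; that is about as large as the card's mean error of 1.8 kcal/mol. At the saddle point, C3-C6: between 2.10 Å and 2.23 Å in eight of ten of the card's reactions, 2.19 Å by the card's estimate, 2.18 Å in the calculation; O9-C7: between 2.22 Å and 2.42 Å in eight of ten of the card's reactions, 2.31 Å by the card's estimate, 2.27 Å in the calculation. Judged by how far the bond changes have come, the transition state is early.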